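`c1ccc([CH:1]=[N+:7]=[N-:5])cc1.C1CC1[C:3]#[CH:2]>>c1ccc([C@H:1]2[N:7]=[N:5][CH:2]=[C:3]2C2CC2)cc1`

`[CH2:1]=[N+:7]=[N-:5].C1CC1[C:3]#[CH:2]>>C1CC1[C:3]1=[CH:2][N:5]=[N:7][CH2:1]1`

The two reactions drawn here belong to one class: read from left to right, each is a 1,3-dipolar cycloaddition of a diazo compound to an alkyne.

A single group separates the two cases: on C1 of the diazo compound, the phenyl member carries a phenyl group where the hydrogen member carries a hydrogen. C1 is the diazo carbon, bonded to the central nitrogen N7, and N7 is bonded to the terminal nitrogen N5. C1 bears one further hydrogen in the phenyl member and two hydrogens in all in the hydrogen member. The partner is the same molecule in both: a terminal alkyne whose triple bond joins C3, which bears a cyclopropyl ring, to C2, which bears a hydrogen. In both reactions two bonds form, C1-C3 and N5-C2, and no bond breaks outright. C1-N7 drops to a single bond, and C3-C2 goes from a triple to a double bond. The changed group thus stands directly on a reacting atom, C1, which gains the bond to C3. Each product is a neutral ring of five atoms, C1, N7, N5, C2 and C3, with one double bond between the two nitrogens and another between C2 and C3. C1 is a saturated ring carbon there, drawn with a defined configuration in the phenyl member.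

The two barriers have the same kind of zero: the separated molecules; all barriers here are electronic energies in the gas phase; gaps of 1.0 kcal/mol or less are left uncalled; each structure is the one optimised at B3LYP-D3(BJ)/def2-SVP, whatever the level of its energy.

The phenyl member comes to a barrier of 22.6 kcal/mol at B3LYP/def2-SVP, the hydrogen member to one of 20.2 kcal/mol; the gap is 2.4 kcal/mol, and the lower barrier is the hydrogen member's.

At B3LYP-D3(BJ)/def2-SVP one finds a barrier of 13.3 kcal/mol for the phenyl member and of 15.1 kcal/mol for the hydrogen member; the phenyl member's is the lower by 1.8 kcal/mol.

With the change of level the phenyl member's barrier moves by -9.3 kcal/mol and the hydrogen member's by -5.1 kcal/mol; the gap, the hydrogen member's barrier less the phenyl member's, goes from -2.4 kcal/mol to +1.8 kcal/mol: a move of 4.2 kcal/mol.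

For the 560 pairs counted in this class, which 484 reactions make up, a single barrier moves by a median of 6.9 kcal/mol, the gap of a pair by a median of 0.7 kcal/mol, signs left aside; eight of ten gaps stay within 1.8 kcal/mol; 401 of the pairs have a gap that is called at B3LYP/def2-SVP: at B3LYP-D3(BJ)/def2-SVP the order is kept in 318 of these, turned round in 18 and too close to call in 65; this pair is one of those counted.

When a further pair of the class is taken up, the gap at B3LYP/def2-SVP carries over to B3LYP-D3(BJ)/def2-SVP as it is, within 1.8 kcal/mol in eight cases of ten; a single barrier is another matter: its median move, 6.9 kcal/mol, is at least twice the gap's, 0.7 kcal/mol; these numbers leave aside how near either level comes to the truth.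

Worked on this pair: a move of 4.2 kcal/mol, beyond the allowance of 1.8 kcal/mol; and the order is turned round: the lower barrier is the hydrogen member's at B3LYP/def2-SVP and the phenyl member's at B3LYP-D3(BJ)/def2-SVP.

How often such an estimate holds was counted on some computed cases of the class; for further cases it may hold less often.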